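What does this step do to its two molecules, bond by bond, and what can I carry from it to a further step?

Start from the drawing, `CC(C)C[C:9]#[CH:6].C[B:5](Cl)[Cl:2]>>CC(C)C/[C:9](=[CH:6]/[Cl:2])[B:5](C)Cl`, and look at what sits on the reacting atoms. The left side holds two molecules. One is an alkyne with its triple bond at the end of the chain: C6 is the terminal carbon and carries one hydrogen, and C9 carries an isobutyl group. The other is a borane: B5 carries a methyl group and two chlorines, and the labelled chlorine, Cl2, is the one that takes part.

The step drawn here, read from left to right, is a haloboration of an alkyne, boron and the halogen adding to one side over four centres.

The right side holds one molecule, an alkene with boron on one of its carbons and chlorine on the other. Take the bonds one at a time. C9-B5 forms, a new bond from the carbon with the isobutyl group to boron. C6-Cl2 forms, a new bond from the terminal carbon to chlorine. B5-Cl2 breaks, and boron ends with one chlorine where it had two. C9-C6 drops to a double bond. B5 and Cl2 start bonded to each other and end on neighbouring carbons. As drawn, they stand cis across that double bond, and the isobutyl group stands trans to Cl2.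

A single level serves throughout, B3LYP-D3(BJ)/def2-SVP in the gas phase, for geometries and harmonic frequencies too; the two reaction energies told here are taken between the separate, relaxed molecules of the two sides, as the product side's energy less the reactant side's; in this class two molecules become one; free energies are for ideal gases at 298.15 K, each species at 1 atm. This step has an electronic reaction energy of -16.8 kcal/mol; in free energy it stands at -1.7 kcal/mol: a correction of +15.1 kcal/mol. Two molecules end as one, so free motion has turned into vibration: the entropy term alone comes to +12.7 kcal/mol; the rest of the correction, +2.4 kcal/mol, is zero-point energy and thermal enthalpy. For the 22,021 computed steps of whatever class in which two molecules become one, the largest with 28 non-hydrogen atoms, the median correction is +18.1 kcal/mol, four in five from +16.1 kcal/mol to +19.7 kcal/mol; where no class is known, add 18.1 kcal/mol to the electronic reaction energy and keep a margin of 2.0 kcal/mol. That margin comes from the classes counted, most of them cycloadditions, and does not hold for every class: many steps that join two molecules add only about 15 kcal/mol. +13.7 kcal/mol is the median correction of 62 counted steps of this one class; four in five of them lie from +12.6 kcal/mol to +14.6 kcal/mol; the step told here stands over that range. To estimate the reaction energy in free energy of a further step of this class, add 13.7 kcal/mol to its electronic reaction energy and allow 1.1 kcal/mol (how far that range reaches from its median); the margins told here describe the correction's spread, not the reaction energy's accuracy. The coarser rule, worked on this step, gives 1.3 kcal/mol where the calculation has -1.7 kcal/mol: 3.0 kcal/mol apart, outside the coarser rule's margin of 2.0 kcal/mol. The class's rule on this step: -16.8 kcal/mol plus 13.7 kcal/mol gives -3.1 kcal/mol, 1.4 kcal/mol from the computed -1.7 kcal/mol, outside the class's margin of 1.1 kcal/mol; on this step the class's rule is the closer of the two.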